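Start with what the forecaster had in front of it: the structures, the bonds that change, and the question. It had no number from the calculation, neither an energy nor a length. Here is the step as drawn: `CC[C:3]#[N+:8][CH2-:5].C[C:2]1=[CH:4]C(=O)OC1=O>>CC[C:3]1=[N:8][CH2:5][C@@H:4]2C(=O)OC(=O)[C@:2]12C`. The step drawn here, read from left to right, is a 1,3-dipolar cycloaddition of a nitrile ylide to an alkene. Partner A is `[CH2-:5][N+:8]#[C:3]CC`, which bears C3, C5 and N8, and partner B is `C[C:2]1=[CH:4]C(=O)OC1=O`, which bears C2 and C4.

What can you read off these drawings? Partner A is an open chain: an ethyl group on C3, then N8, then the methylene end C5. Partner B is a ring with one oxygen between two carbonyl groups, and a double bond joins C2 to C4. C2 carries a methyl group and C4 a hydrogen. Two bonds form, C3-C2 and C5-C4, and they tie the ends of partner A to the two carbons of that double bond.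

So what would you predict from that alone? The forecaster reasoned that partner A should be a strongly nucleophilic dipole. The forecaster judged that the double bond of partner B should be strongly electron-poor, since carbonyl groups flank both of its carbons. The forecaster expected a small frontier-orbital gap from this pairing, and it reasoned that the barrier above the complex of the two partners should be low.

Which end should attack? The forecaster reasoned that the nucleophilic C3 should lead, so C3-C2 should be the shorter of the two forming bonds at the transition state. C5-C4 was expected to lag and stay the longer one. And the look of the transition state? The forecaster concluded that so reactive a partner A and so low a barrier should place it early, with both forming bonds still long.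

Now turn to the calculation, and start with the frontier orbitals of the two partners. The gap from the HOMO of partner B to the LUMO of partner A at B3LYP-D3(BJ)/def2-SVP, 8.1 eV, is larger than the gap from the HOMO of partner A to the LUMO of partner B at B3LYP-D3(BJ)/def2-SVP, 2.3 eV.

How high is the climb from the complex? Unless something else is named, barriers are counted from the complex of the two partners and given in electronic energy, in the gas phase, at ωB97M-V/def2-TZVP//B3LYP-D3(BJ)/def2-SVP. Keeping the structures of the saddle point and of the minima on both sides as B3LYP-D3(BJ)/def2-SVP gave them, the barrier in electronic energy above the complex of the two partners in the gas phase is 1.3 kcal/mol at B3LYP-D3(BJ)/def2-SVP, 1.4 kcal/mol at B3LYP-D3(BJ)/def2-TZVP, 1.7 kcal/mol at M06-2X/6-311+G(d,p), 2.6 kcal/mol at ωB97X-D/def2-TZVP and 2.0 kcal/mol at ωB97M-V/def2-TZVP. The blind forecast of 6.0 kcal/mol for the barrier in electronic energy above the complex of the two partners at ωB97M-V/def2-TZVP//B3LYP-D3(BJ)/def2-SVP in the gas phase came out 4.0 kcal/mol too high. Across the whole step the calculation has a -68.5 kcal/mol reaction energy at ωB97M-V/def2-TZVP//B3LYP-D3(BJ)/def2-SVP in the gas phase, in electronic energy, between the minima at the two ends of the path.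

Now the geometry of the saddle point, which has a single imaginary frequency of 185i cm-1. Its optimised structure has C3-C2 at 2.40 Å at the transition state. The forecast of 2.25 Å for C3-C2 came out 0.15 Å too short, which counts as a hit. The other forming bond comes in with C5-C4 at 2.61 Å. The forecast of 2.50 Å for C5-C4 came out 0.11 Å too short, which counts as a hit. How does the motion along that mode split between the two? C3-C2 makes up 32% of the stretching of the two forming bonds in the imaginary mode, and C5-C4 makes up 68% of the stretching of the two forming bonds in the imaginary mode.

That leaves the bonding. Bond orders are Wiberg bond orders in the IAO basis and charges are IAO charges, at B3LYP-D3(BJ)/def2-SVP. At the saddle point you find a C3-C2 bond order of 0.20 at the transition state and a C5-C4 bond order of 0.18. In the bonds already there, the structure has a C2-C4 bond order of 1.54 and a C5-N8 bond order of 1.46. What about the charge? Partner A has given up 0.29 e of charge at the transition state, and partner B has taken up 0.29 e of charge at the transition state. How far have the forming bonds come? C3-C2 has covered 18% of the way to its product bond order at the transition state, and C5-C4 has covered 16% of the way to its product bond order. The two forming bonds have made 17% of their change in bond order on average. The blind forecast that the transition state would be early holds: the transition state is early.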